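Which bonds have to be made and which broken in `Clc1ccc([N:9]=[N+:1]=[N-:8])cc1.C[C:4]#[C:3]Br>>C[c:4]1[n:8][n:1][n:9](-c2ccc(Cl)cc2)[c:3]1Br`, and what sits at the atoms that carry them?

As drawn, from left to right, this step is a 1,3-dipolar cycloaddition of an azide to an alkyne.

N9-C3 and N8-C4 have to be made, two new bonds, and no bond breaks. The azide is an aryl azide: a benzene ring carries chlorine para to the nitrogen chain, and N9 is the chain atom bonded to that ring. N1 is the central nitrogen, with the formal positive charge, and N8 is the terminal nitrogen, with the formal negative charge. The alkyne is a propyne with bromine on its end carbon: C3 bears the bromine, C4 bears the methyl group, and a triple bond joins them. N9-C3 links the aryl-bearing nitrogen to the bromine-bearing carbon, and N8-C4 links the terminal nitrogen to the methyl-bearing carbon. N9-N1 drops to a single bond, and C3-C4 drops to a double bond. The product is a triazole, with a five-membered ring of three nitrogens and two carbons, and it carries no formal charges.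

The barriers told here are electronic energies, all at B3LYP-D3(BJ)/def2-SVP; a solvent model enters by single points alone, on the geometries optimised in the gas phase; barriers are heights above the separated molecules. This step's barrier is 17.2 kcal/mol in a conductor-like polarizable continuum model of acetonitrile and 16.3 kcal/mol in the SMD (solvation model based on density) continuum model of acetonitrile, and the shift is -0.9 kcal/mol. Taking the 465 counted steps of the class together, the median of the shifts is -1.1 kcal/mol, and -1.3 kcal/mol to -0.8 kcal/mol is the span of eight in ten; this step belongs to those counted and lies within that span. When a further step of the class is taken up, take 1.1 kcal/mol off the value in the conductor-like model of acetonitrile, and the result estimates that step's barrier in the SMD model of acetonitrile, plus or minus 0.3 kcal/mol, the span's greatest distance from the median; the margin is on the shift alone, not on how true either model is. With this step's own numbers the rule reads 17.2 kcal/mol less 1.1 kcal/mol, or 16.1 kcal/mol, and the calculation in the SMD model of acetonitrile has 16.3 kcal/mol, a distance of 0.2 kcal/mol, inside the margin; without the 1.1 kcal/mol of the rule the gap is 0.9 kcal/mol.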